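`C=C[N:2]=[N+:8]=[N-:4].C[C:6]#[C:7]c1cccnc1>>C=C[n:2]1[n:8][n:4][c:6](C)[c:7]1-c1cccnc1`

`C=C[N:2]=[N+:8]=[N-:4].CC(=O)OC[C:7]#[C:6]C>>C=C[n:2]1[n:8][n:4][c:6](C)[c:7]1COC(C)=O`

One class holds both reactions shown: taken from left to right as drawn, either one is a 1,3-dipolar cycloaddition of an azide to an alkyne.

The 3-pyridyl member and the acetoxymethyl member start from one and the same vinyl azide, a chain of N2, N8 and N4 with the vinyl group on N2. Its partner on the left-hand side is an alkyne with a methyl group on C6 and the varied group on C7, the two alkyne carbons joined by the triple bond C7-C6. On the right-hand side of each reaction stands a single molecule, a five-membered ring of three nitrogens and two carbons. It has two bonds that the left-hand side lacks: N2-C7 forms, and N4-C6 forms. No link between two atoms is lost outright, but the triple bond C7-C6 is gone, and those two atoms are now neighbours in the ring. The one change between the members is the group on C7, an atom whose bonds change, and it sits there on both sides of the arrow. In the 3-pyridyl member a ring carbon of the pyridine is bonded straight to C7, and one further ring carbon stands between that carbon and the pyridine nitrogen. In the acetoxymethyl member a methylene carbon is bonded to C7, and the acetate oxygen sits on that methylene, with the carbonyl one atom beyond it.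

Reactants and products keep the structures optimised at B3LYP-D3(BJ)/def2-SVP, at whichever level their energy is computed; gas phase and electronic energy are common to the four reaction energies; which member has the lower, that is the more negative, reaction energy is said only for differences above 1.0 kcal/mol; both reaction energies are defined alike: the difference between the separate, relaxed molecules of the two sides, with the left-hand side subtracted.

The 3-pyridyl member has a reaction energy of -67.8 kcal/mol at B3LYP-D3(BJ)/def2-SVP, the acetoxymethyl member one of -73.6 kcal/mol; the two differ by 5.8 kcal/mol, with the acetoxymethyl member the lower.

Taken at B3LYP-D3(BJ)/def2-TZVP, the reaction energy is -60.6 kcal/mol in the 3-pyridyl member's case and -64.9 kcal/mol in the acetoxymethyl member's; the two differ by 4.3 kcal/mol, with the acetoxymethyl member the lower.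

The difference, the acetoxymethyl member's reaction energy less the 3-pyridyl member's, is what a formal exchange would cost or give: the acetoxymethyl member's reaction forwards together with the 3-pyridyl member's backwards.

The 3-pyridyl member's reaction energy shifts by +7.2 kcal/mol between B3LYP-D3(BJ)/def2-SVP and B3LYP-D3(BJ)/def2-TZVP; the acetoxymethyl member's shifts by +8.7 kcal/mol; that takes the difference from -5.8 kcal/mol to -4.3 kcal/mol: a change of 1.5 kcal/mol.

For 697 counted pairs from 504 reactions of the class, the median sizes are 8.3 kcal/mol for the shift of a reaction energy and 0.5 kcal/mol for the change of a difference; in eight pairs out of ten the change stays at 0.9 kcal/mol or less; a lower member can be named at B3LYP-D3(BJ)/def2-SVP in 438 pairs: at B3LYP-D3(BJ)/def2-TZVP the same member is lower in 390, the other in none, and the call is too close in 48; the pairs counted for the class include this pair.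

In the case of one more pair from this class, estimate the difference at B3LYP-D3(BJ)/def2-TZVP by the one at B3LYP-D3(BJ)/def2-SVP; eight times out of ten the two lie within 0.9 kcal/mol; of the 438 ranked pairs the ranking survives in 390; for a single reaction energy the median shift is 8.3 kcal/mol: at least twice a difference's 0.5 kcal/mol; the counts compare one setting with the other and give no verdict on either level.

For this pair the rule is off by 1.5 kcal/mol, a miss outside the 0.9 kcal/mol that covers eight pairs in ten; and the acetoxymethyl member keeps the lower reaction energy from B3LYP-D3(BJ)/def2-SVP to B3LYP-D3(BJ)/def2-TZVP.

How often such an estimate holds was counted on some computed cases of the class; for further cases it may hold less often.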